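A: The forecaster saw the structures, the bonds that change and the question, and none of the calculated numbers. The step as drawn is `CC(C)c1nc(C(=O)NC[C@@H]2[C@H]3C[N:7](C(C)C)C[C@@H]23)c2ccccn12.C=C[CH2:8][Br:5]>>C=C[CH2:8][N@@+:7]1(C(C)C)C[C@@H]2[C@@H](CNC(=O)c3nc(C(C)C)n4ccccc34)[C@@H]2C1.[Br-:5]` OrbMol v2, a neural network potential, gave the structures and energies.

B: What kind of step is that?

A: In kind, the step is a displacement of halide from an alkyl halide by a tertiary amine.

B: Which atoms matter?

A: N7 is the tertiary nitrogen of the substrate, and it carries an isopropyl group besides its two ring carbons. C8 is the methylene carbon of the allyl bromide, bonded to the vinyl group and to Br5. In the product N7-C8 is a new bond, N7 bears a positive charge, and Br5 stands alone as bromide.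

B: What did the forecaster make of those structures?

A: It reasoned that two neutral partners would have to become a cation and an anion. The forecaster reasoned that nothing around the pair would ease the new charges. It concluded that the separation would be paid for in full, and that the transition state should be late, with the carbon-bromine bond stretched. Bromide should leave readily, and the vinyl group should help the loosely bound C8. The isopropyl group on N7 should make the new bond costly to shorten. The amide hydrogen might reach the departing bromide, but the forecaster judged the net gain small.

B: So what did it commit to?

A: It expected one figure for the barrier and one for each changing bond at the transition state, with N7-C8 fairly advanced.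

B: Then what does the calculation say?

A: All is gas phase and electronic energy, with the complex of the two partners as the zero, save where noted.

B: How high is the step?

A: The calculation gives a 26.2 kcal/mol barrier. Only one starting conformer was followed. The blind forecast of 18.0 kcal/mol for the barrier turned out 8.2 kcal/mol too low.

B: What does the saddle point look like?

A: Bond orders (Wiberg) and charges are from GFN2-xTB. In these terms the saddle point has an N7-C8 bond order of 0.34 at the transition state beside a C8-Br5 bond order of 0.44. Its geometry shows an angle N7-C8-Br5 of 162° at the transition state.

B: And the charge on each partner?

A: The substrate has given up charge at the transition state, and the allyl bromide has taken up charge at the transition state.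

B: Now the breaking bond.

A: The optimised structures give a C8-Br5 distance of 1.97 Å at the reactant end of the path and a C8-Br5 distance of 2.56 Å at the transition state. The forecast of 2.50 Å for C8-Br5 turned out 0.06 Å too short, which counts as a hit.

B: And the forming one?

A: Here the computed structures have an N7-C8 distance of 1.52 Å at the product end of the path and an N7-C8 distance of 2.03 Å at the transition state. The forecast of 2.10 Å for N7-C8 turned out 0.07 Å too long, which counts as a hit. The potential mimics ωB97M-V/def2-TZVPD.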